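`C/[C:2](O)=[C:9](/C)[CH:8](O)[OH:3]`

Student: When a paper quotes one barrier for a step like this hydroxyl shift, how much does that number depend on the level named beside it?

Let us start with the bonds. C2-O3 forms and C8-O3 breaks. In the reactant `C/[C:2](O)=[C:9](/C)[CH:8](O)[OH:3]` the hydroxyl oxygen O3 is bonded to C8, which carries a further hydroxyl group and a hydrogen. C8 is bonded to C9, and C9 is drawn with a double bond to C2, the carbon that bears a methyl group and a hydroxyl group. In the product `C[C:2](O)([OH:3])/[C:9](C)=[CH:8]/O` O3 is bonded to C2. C2-C9 drops to a single bond, and C8-C9 rises to a double bond. So the hydroxyl group travels from one end of a chain of three carbons to the other end, and the double bond changes places the opposite way. At the saddle point the reacting atoms C2, C9, C8 and O3 form a ring of four atoms.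

The saddle point and the minima on both sides of it were optimised at B3LYP-D3(BJ)/def2-SVP. Every other level here is a single point on those geometries. That leaves your question in a sharper form. What does going from the geometry's own level to each of the other two levels do to the barrier? And how high is the barrier at each of them?

One convention is needed for the energies: unless something else is named, an energy here is an electronic energy at B3LYP-D3(BJ)/def2-SVP in the gas phase, and a barrier is counted from the minimum at the reactant end of the path.

Take the shifts to begin with, one level at a time. For the single point that comes next in the list, set against B3LYP-D3(BJ)/def2-SVP, M06-2X/def2-TZVP//B3LYP-D3(BJ)/def2-SVP raises the barrier, counted from the minimum at the reactant end of the path, by 4.5 kcal/mol, both in electronic energy in the gas phase. For the remaining level, set against B3LYP-D3(BJ)/def2-SVP, ωB97M-V/def2-TZVP//B3LYP-D3(BJ)/def2-SVP moves the barrier, counted from the minimum at the reactant end of the path, by 0.2 kcal/mol, which counts as about the same, both in electronic energy in the gas phase.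

Now the barriers themselves, in the same order of levels: on the geometries optimised at B3LYP-D3(BJ)/def2-SVP, the saddle point's and those of the minima on both sides, the barrier in electronic energy above the minimum at the reactant end of the path in the gas phase comes to 56.5 kcal/mol at B3LYP-D3(BJ)/def2-SVP, 61.0 kcal/mol at M06-2X/def2-TZVP and 56.7 kcal/mol at ωB97M-V/def2-TZVP.

The energy between the two ends of the path belongs in a paragraph of its own. For the geometry's own level the calculation finds a reaction energy of -3.5 kcal/mol in electronic energy between the minima at the two ends of the path at B3LYP-D3(BJ)/def2-SVP in the gas phase. The next single point comes to a reaction energy of -3.4 kcal/mol in electronic energy between the minima at the two ends of the path at M06-2X/def2-TZVP//B3LYP-D3(BJ)/def2-SVP in the gas phase. The remaining one yields a reaction energy of -3.4 kcal/mol in electronic energy between the minima at the two ends of the path at ωB97M-V/def2-TZVP//B3LYP-D3(BJ)/def2-SVP in the gas phase.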